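`c1cncc([C:3](c2cccnc2)=[CH:8][CH2:2][N:6]=[N+:1]=[N-:7])c1>>c1cncc([C:3](c2cccnc2)([N:7]=[N+:1]=[N-:6])[CH:8]=[CH2:2])c1`

`N#C[C:3](C#N)=[CH:8][CH2:2][N:6]=[N+:1]=[N-:7]>>N#C[C:3](C#N)([CH:8]=[CH2:2])[N:7]=[N+:1]=[N-:6]`

Read from left to right, both reactions drawn here are of one class: each is a [3,3]-sigmatropic shift of an allylic azide (Winstein rearrangement).

The one change between the two structures is the pair of groups on C3: two 3-pyridyl rings in the 3-pyridyl member, two cyano groups in the cyano member. Each 3-pyridyl ring has six atoms, one of them nitrogen, and is attached through a ring carbon separated from that nitrogen by one other ring carbon. Each cyano group is attached through its carbon.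

In each reactant, C3 is doubly bonded to C8, which bears one hydrogen. C8 is singly bonded to the methylene carbon C2, and C2 carries the azide through N6. The azide chain runs from N6 through N1 to N7, with N7 at its free end.

For both members, N7-C3 forms and N6-C2 breaks. C2-C8 rises to a double bond, and C8-C3 drops to a single bond. The varied groups stand directly on C3, an atom that gains a bond.

In each product, C3 carries four groups: the two varied groups, the azide through N7, and a vinyl group made up of C8 and C2, with C2 as its methylene end. N6 is now the free end of the azide.

All barriers here come from one level, B3LYP-D3(BJ)/def2-SVP, in the gas phase; both members' barriers are counted from the reactant at its lowest located minimum; which barrier is the lower is said only for gaps over 1.0 kcal/mol; one set of geometries, from B3LYP-D3(BJ)/def2-SVP, serves both kinds of energy, and the harmonic frequencies come from there too; the free energies are for 298.15 K, each molecule taken as an ideal gas at 1 atm.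

The barriers in electronic energy are 25.6 kcal/mol for the 3-pyridyl member and 32.3 kcal/mol for the cyano member: the 3-pyridyl member has the lower barrier, by 6.7 kcal/mol.

In free energy one finds a barrier of 25.8 kcal/mol for the 3-pyridyl member and of 32.3 kcal/mol for the cyano member; the 3-pyridyl member's is the lower by 6.5 kcal/mol.

With the change of the kind of energy the 3-pyridyl member's barrier moves by +0.2 kcal/mol and the cyano member's by 0.0 kcal/mol; with its sign, as the cyano member's barrier less the 3-pyridyl member's, the gap reads +6.7 kcal/mol and then +6.5 kcal/mol: a move of 0.2 kcal/mol.

Among 107 counted pairs that 83 reactions of the class form, barriers move by 0.1 kcal/mol in the median, gaps by 0.3 kcal/mol, each taken without its sign; in eight of ten pairs the gap moves by 0.6 kcal/mol at most; the order that is called in electronic energy, in 93 pairs, stands in free energy in 88, is turned round in none and is too close to call in 5; this pair is among those counted.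

With a further pair of the class in view, the gap in electronic energy carries over to free energy as it is, within 0.6 kcal/mol in eight cases of ten; a barrier's own median move, 0.1 kcal/mol, does not exceed a gap's 0.3 kcal/mol; these numbers leave aside how near the harmonic treatment comes to the truth.

For this pair the gap's move is 0.2 kcal/mol: within the 0.6 kcal/mol that covers eight cases of ten; and the order stands: the lower barrier is the 3-pyridyl member's in electronic energy and in free energy.

How often such an estimate holds was counted on some computed cases of the class; for further cases it may hold less often.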